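A: Look at `CCO[C:9](=[O:2])[CH2:5][SiH:4](C)C>>CCO[C:9]([O:2][SiH:4](C)C)=[CH2:5]`. The forecaster thought at once that silicon would tolerate a five-coordinate passage far better than carbon would.

B: Before we go into that, what does the drawing itself commit us to?

A: The step drawn here, read from left to right, is a 1,3-shift of a silyl group from carbon to oxygen.

B: Then read me the atoms.

A: Si4 is bonded to C5, and C5 is bonded to the ester carbon C9. C9 carries O2 and the ethoxy group. Si4 also carries two methyl groups and one hydrogen. Si4-O2 forms and Si4-C5 breaks in the same step. C9-O2 drops to a single bond and C5-C9 rises to a double bond.

B: Where did the forecaster expect the cost to lie?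

A: It reasoned that silicon would pass through a ring of Si4, C5, C9 and O2 with five neighbours for a moment. The forecaster judged that this geometry would be awkward but not forbidding. The forecaster reasoned that the ethoxy group would polarise the carbonyl and make O2 a good nucleophile toward silicon. The two methyl groups and the hydrogen on silicon should hinder nothing. The barrier should come from closing that ring and from the partial rupture of Si4-C5. The forecaster concluded that the step should need gentle heating.

B: And the saddle point, in that reasoning?

A: The forecaster pictured silicon between C5 and O2. Si4-C5 and Si4-O2 should each be stretched past a normal single bond by a like amount. That would give two partial bonds of like development, and the transition state should be central.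

B: Now the calculation. What kind of saddle point does it locate?

A: The optimised structure has a single imaginary frequency of 378i cm-1. Along that mode, of the stretching of the two forming and breaking bonds in the imaginary mode, Si4-C5 makes up 70%.

B: Take the breaking bond, then.

A: The computed path starts with Si4-C5 at 1.91 Å at the reactant end of the path and reaches Si4-C5 at 2.27 Å at the transition state. The forecast of 2.25 Å for Si4-C5 came out 0.02 Å too short, which counts as a hit.

B: And the forming bond?

A: That path ends with Si4-O2 at 1.70 Å at the product end of the path and passes through Si4-O2 at 1.95 Å at the transition state. The forecast of 1.97 Å for Si4-O2 came out 0.02 Å too long, which counts as a hit.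

B: How far have the bonds come at that point?

A: For this question, charges are IAO charges and bond orders are Wiberg bond orders in the IAO basis, at B3LYP-D3(BJ)/def2-SVP. The saddle point carries Si4-O2 with a bond order of 0.43 at the transition state and Si4-C5 with a bond order of 0.39. Within the ester unit it has C5-C9 with a bond order of 1.26 and C9-O2 with a bond order of 1.33.

B: In terms of progress?

A: Si4-O2 has covered 57% of the way to its product bond order, and Si4-C5 has covered 53% of the way to its product bond order. On average the two forming and breaking bonds stand at 55% of their change in bond order, with a synchronicity of 0.96 at the transition state. The blind forecast that the transition state would be central holds: the saddle point is central. The path runs in one stage.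

B: Then the energies. What are they counted from?

A: For all of them, barriers are counted from the minimum at the reactant end of the path; unless something else is named they are given in electronic energy, in the gas phase, at ωB97M-V/def2-TZVP//B3LYP-D3(BJ)/def2-SVP. The path from `CCOC(=O)C[SiH](C)C` to `C=C(OCC)O[SiH](C)C` carries a 6.9 kcal/mol reaction energy in electronic energy between the minima at the two ends of the path at ωB97M-V/def2-TZVP//B3LYP-D3(BJ)/def2-SVP in the gas phase.

B: Does a continuum medium move the climb?

A: Going from the gas phase to the SMD (solvation model based on density) continuum model of acetonitrile at B3LYP-D3(BJ)/def2-SVP, in electronic energy, moves the barrier, counted from the reactant at its lowest located minimum, by 0.1 kcal/mol, which counts as about the same. Going from the gas phase to the SMD (solvation model based on density) continuum model of toluene at B3LYP-D3(BJ)/def2-SVP, in electronic energy, moves the barrier, counted from the reactant at its lowest located minimum, by 0.4 kcal/mol, which counts as about the same.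

B: And how high is the climb across the functionals?

A: The barrier in electronic energy above the minimum at the reactant end of the path in the gas phase, always with the saddle point and the minima on both sides as optimised at B3LYP-D3(BJ)/def2-SVP, comes to 38.4 kcal/mol at B3LYP-D3(BJ)/def2-SVP, 37.7 kcal/mol at B3LYP-D3(BJ)/6-31G(d), 35.4 kcal/mol at PBE0-D3(BJ)/def2-TZVP, 39.8 kcal/mol at ωB97X-D/def2-SVP and 34.9 kcal/mol at ωB97M-V/def2-TZVP. The blind forecast of 31.0 kcal/mol for the barrier in electronic energy above the minimum at the reactant end of the path at ωB97M-V/def2-TZVP//B3LYP-D3(BJ)/def2-SVP in the gas phase came out 3.9 kcal/mol too low.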